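`C[C:6](=[CH2:3])[N-:8][N+:1]#[C:9]c1cccc(F)c1>>C[C:6]1=[N:8][N:1]=[C:9](c2cccc(F)c2)[CH2:3]1`

`C[Si](C)(C)C[C:9]#[N+:1][N-:8][C:6](C)=[CH2:3]>>C[Si](C)(C)C[C:9]1=[N:1][N:8]=[C:6](C)[CH2:3]1`

One class holds both reactions shown: taken from left to right as drawn, either one is a 1,5-electrocyclisation of an N-vinyl nitrile imine.

The 3-fluorophenyl member and the (trimethylsilyl)methyl member share one reacting chain of five atoms: C3, C6, N8, N1 and C9. On the left-hand side of each stands an open-chain molecule. Its terminal methylene carbon C3 is double-bonded to C6, which carries a methyl group; C6 is joined to N8, with a formal negative charge, and N8 to N1, with a formal positive charge; N1 is triple-bonded to C9. On the right-hand side stands a five-membered ring made of those same five atoms, with no formal charges. The new bond is C9-C3, and it closes the ring. No bond breaks as drawn. C6-C3 drops to a single bond, N8-C6 rises to a double bond, and C9-N1 goes from a triple to a double bond. The one group that differs sits on C9: the 3-fluorophenyl member has a benzene ring there with fluorine at the meta position, and the (trimethylsilyl)methyl member has a methylene carbon bearing a silicon atom with three methyl groups. On both sides that group stands directly on an atom whose bonds change: the triple-bonded chain end on the left, the ring carbon between N1 and C3 on the right.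

The four reaction energies are electronic energies, computed at B3LYP-D3(BJ)/def2-SVP; either member's reaction energy is a difference between the reactant and the product, each at its lowest located minimum: right-hand side less left-hand side; the structures of reactants and products were optimised once, in the gas phase, and both media use them; lower means more negative or less positive, and a lower member is named only where the two differ by more than 1.0 kcal/mol.

The 3-fluorophenyl member's reaction energy in the gas phase amounts to -40.7 kcal/mol, the (trimethylsilyl)methyl member's to -38.3 kcal/mol: a difference of 2.4 kcal/mol, and the 3-fluorophenyl member lies lower.

In a conductor-like polarizable continuum model of toluene the 3-fluorophenyl member shows a reaction energy of -43.1 kcal/mol, the (trimethylsilyl)methyl member one of -40.1 kcal/mol, so that the 3-fluorophenyl member lies 3.0 kcal/mol lower.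

The (trimethylsilyl)methyl member's reaction energy less the 3-fluorophenyl member's equals the energy of an exchange on paper, in which the (trimethylsilyl)methyl member's reaction runs forwards and the 3-fluorophenyl member's backwards.

Putting the conductor-like model of toluene in place of the gas phase shifts the 3-fluorophenyl member's reaction energy by -2.4 kcal/mol and the (trimethylsilyl)methyl member's by -1.8 kcal/mol; with its sign, the difference is +2.4 kcal/mol before and +3.0 kcal/mol after the change, 0.6 kcal/mol apart.

The count for this class covers 86 pairs built from 59 reactions: signs aside, the median is 1.7 kcal/mol for a reaction energy's shift and 0.3 kcal/mol for a difference's change, and 0.5 kcal/mol bounds the change in eight pairs out of ten; a lower member is named in the gas phase in 54 pairs; in the conductor-like model of toluene that member stays lower in 49, gives way in none, and the call is too close in 5; this pair is part of that count.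

Looking ahead to the next pair of this class, the difference in the gas phase is kept as the estimate in the conductor-like model of toluene, with 0.5 kcal/mol either way covering eight cases out of ten; of the 54 ranked pairs the ranking survives in 49; for a single reaction energy the median shift is 1.7 kcal/mol, two times the difference's 0.3 kcal/mol or more; whether the continuum model is right in itself, these counts do not say.

This pair's own difference changes by 0.6 kcal/mol between the two settings, outside the rule's 0.5 kcal/mol; in the gas phase as in the conductor-like model of toluene, the lower reaction energy belongs to the 3-fluorophenyl member.

How often such an estimate holds was counted on some computed cases of the class; for further cases it may hold less often.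

The gas-phase reaction energies are better taken from ωB97M-V/def2-TZVP, which on the same geometries gives -52.2 kcal/mol for the 3-fluorophenyl member and -48.6 kcal/mol for the (trimethylsilyl)methyl member.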